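The first thought on seeing the structures goes to the step as drawn: `CC/[CH:7]=[N+:2](/C)[CH2-:1].C[CH:4]=[CH2:5]>>CC[C@H:7]1[N:2](C)[CH2:1][CH2:5][C@H:4]1C`. The step drawn here, read from left to right, is a 1,3-dipolar cycloaddition of an azomethine ylide to an alkene. Partner A is `[CH2-:1]/[N+:2](C)=[CH:7]\CC`, which bears C1, N2 and C7, and partner B is `[CH2:5]=[CH:4]C`, which bears C4 and C5.

N2 is bonded to C1, to C7 and to a methyl group, and it bears the formal positive charge, while C1 bears the formal negative charge. C7 carries an ethyl group. In partner B, C5 is the methylene end of the double bond and C4 carries a methyl group. Two bonds form, C7-C4 and C1-C5, and a five-membered ring closes from N2, C1, C5, C4 and C7. C7-N2 drops to a single bond, and so does C4-C5.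

The forecaster reasoned that partner A should be a very electron-rich dipole with no stabilizing electron-withdrawing group on either end. It reasoned that partner B should act as a plain alkene with no acceptor. The forecaster concluded that the filled orbital of partner A should donate into the empty orbital of partner B across a narrow gap. A low barrier was expected from that pairing.

For the two new bonds, the forecaster argued that C1 should carry the larger orbital coefficient of the dipole. Two unsubstituted methylene ends should also meet at the least cost, so C1-C5 should be the shorter forming bond. The ethyl group on C7 and the methyl group on C4 should hinder each other, so C7-C4 should stay the longer one. The forecaster reasoned that a low barrier and a strongly exothermic ring closure should give an early transition state. Both forming bonds should stay long there, and the pi bonds should change little.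

What follows is electronic energy at ωB97M-V/def2-TZVP on geometries from B3LYP-D3(BJ)/def2-SVP in the gas phase, with each barrier counted from the separated molecules, wherever nothing else is named. The step as a whole carries a -70.4 kcal/mol reaction energy in electronic energy between the separate, relaxed molecules of the two sides at ωB97M-V/def2-TZVP//B3LYP-D3(BJ)/def2-SVP in the gas phase. For the climb to the saddle point, the calculation gives a 3.2 kcal/mol barrier in electronic energy above the separated molecules at ωB97M-V/def2-TZVP//B3LYP-D3(BJ)/def2-SVP in the gas phase. The blind forecast of 9.0 kcal/mol for the barrier in electronic energy above the separated molecules at ωB97M-V/def2-TZVP//B3LYP-D3(BJ)/def2-SVP in the gas phase lies 5.8 kcal/mol over the calculated value.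

Next comes the geometry of that saddle point, which has a single imaginary frequency of 307i cm-1. The optimised structure places C7-C4 at 2.50 Å at the transition state. The forecast of 2.45 Å for C7-C4 is 0.05 Å shorter than the calculated value and counts as a hit. The other new bond appears as C1-C5 at 2.45 Å. The forecast of 2.20 Å for C1-C5 is 0.25 Å shorter than the calculated value. For scale, the finished ring has C7-C4 at 1.55 Å at the product end of the path and C1-C5 at 1.52 Å.

Reaching this shape has its price. The electronic distortion energy of partner A at B3LYP-D3(BJ)/def2-SVP in the gas phase, 8.7 kcal/mol, is larger than that of partner B, 5.4 kcal/mol. Against that cost stands an electronic interaction energy of -14.5 kcal/mol between the two distorted partners at the transition state at B3LYP-D3(BJ)/def2-SVP in the gas phase.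

Charges are IAO charges and bond orders are Wiberg bond orders in the IAO basis, at B3LYP-D3(BJ)/def2-SVP. Turning to the electrons, partner A has given up 0.13 e of charge at the transition state, and partner B has taken up 0.13 e of charge at the transition state. The methylene end of partner A shows -0.40 e on C1 at the reactant end of the path and -0.30 e on C1 at the transition state. Its other end shows -0.19 e on C7 at the reactant end of the path and -0.14 e on C7 at the transition state.

The new bonds stand at a C7-C4 bond order of 0.25 and a C1-C5 bond order of 0.28. Among the bonds already present, the calculation has a C7-N2 bond order of 1.30, a C1-N2 bond order of 1.31 and a C4-C5 bond order of 1.66. The path has a single stage, and at the transition state, C1-C5 and C7-C4 are about equally far along. The two forming bonds have made 24% of their change in bond order on average at the transition state. The blind forecast that the transition state would be early holds: this is an early transition state.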